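`C[C:1]#[N+:10][CH-:2]/[C:9](C)=[C:7](/c1cccnc1)[CH3:8]`

The question is which bonds change in the step drawn here, and what its barrier is. C1 carries a methyl group, and C8 is itself a methyl carbon on C7, which also bears a pyridyl group: `C[C:1]#[N+:10][CH-:2]/[C:9](C)=[C:7](/c1cccnc1)[CH3:8]>>C/[CH:1]=[N:10]/[CH:2]=[C:9](/C)[C:7](c1cccnc1)=[CH2:8]`. As drawn, from left to right, this step is a [1,6] shift of hydrogen from a methyl group, cis to the dipole on the far carbon of the vinyl group, to the nitrile carbon of a C-vinyl nitrile ylide, giving a 2-azatriene. In the reactant, C1 is triply bonded to N10, which bears the positive formal charge, and N10 is singly bonded to C2, a carbon with one hydrogen and the negative formal charge. C2 is joined by a single bond to C9, which bears a methyl group and a double bond to C7. The H8-C8 bond breaks and the H8-C1 bond forms. C8-C7 rises to a double bond, which leaves C8 as a methylene end. C9-C2 rises to a double bond, and C7-C9 drops to a single bond. Between C1 and N10 the triple bond of the reactant stands as a double bond in the product, and the product bears no formal charge. All barriers rest on electronic energies from B3LYP-D3(BJ)/def2-SVP; nothing was optimised in a solvent model: the gas-phase geometries are kept, and the energy in such a model is computed on them as they are; a barrier is counted from the reactant at its lowest located minimum. For this step a barrier of 11.5 kcal/mol in the gas phase stands beside one of 12.0 kcal/mol in a conductor-like polarizable continuum model of toluene, a shift of +0.5 kcal/mol with the change of medium. With 166 steps of this class counted, the median of the shifts is +0.6 kcal/mol, and +0.4 kcal/mol to +0.8 kcal/mol is the span of eight in ten; this step belongs to those counted and lies within that span. When a further step of the class is taken up, its barrier in the gas phase plus 0.6 kcal/mol stands for the one in the conductor-like model of toluene; the margin on that is 0.2 kcal/mol, the span's greatest distance from the median; the margin takes up the spread of the shift: how near a continuum model comes to a real solvent is another matter. With this step's own numbers the rule reads 11.5 kcal/mol plus 0.6 kcal/mol, or 12.1 kcal/mol, beside 12.0 kcal/mol computed in the conductor-like model of toluene; the two lie 0.1 kcal/mol apart, inside the margin; with nothing added the gap would be 0.5 kcal/mol.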